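`CC(=O)[C:1]#[N+:6][O-:4].CC[C:8]#[CH:5]`

Which bonds have to be made, and which have to change, between C1, N6 and O4 on one side and C5 and C8 on the other? Read them off the reaction as drawn: `CC(=O)[C:1]#[N+:6][O-:4].CC[C:8]#[CH:5]>>CC[c:8]1[o:4][n:6][c:1](C(C)=O)[cH:5]1`. As drawn, from left to right, this step is a 1,3-dipolar cycloaddition of a nitrile oxide to an alkyne.

Look at the left-hand molecule. It offers you a chain of three reacting atoms: C1, N6 and O4. C1 is triple-bonded to N6, N6 bears a formal plus charge, and O4, singly bonded to N6, bears a formal minus charge. Beyond the reacting atoms, C1 carries an acetyl group, a carbonyl carbon with a methyl group on it.

What does the right-hand molecule bring? A triple bond between C5 and C8. C5 is the terminal carbon and bears one hydrogen; C8 bears an ethyl group.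

Which ends pair up? The labels tell you. C1-C5 forms, joining the acetyl-bearing carbon to the hydrogen-bearing alkyne carbon. O4-C8 forms, joining the oxygen to the ethyl-bearing carbon.

Is anything broken outright? As drawn, no: every pair of atoms bonded in the reactants is still bonded in the product. What changes there is bond order. C1-N6 drops to a double bond, and C5-C8 drops to a double bond, with the product written in alternating bonds. O4 keeps its link to N6.

And what is new in the product? The formal charges are gone, and a five-membered ring stands closed through C1, C5, C8, O4 and N6, with the acetyl group, the hydrogen and the ethyl group on its three carbons.

Both barriers count from the separated molecules, at B3LYP-D3(BJ)/def2-SVP in the gas phase, with geometries and harmonic frequencies of that level; in this class two molecules meet at the saddle point. Zero-point energy is what a molecule's vibrations keep at absolute zero; a barrier takes in its change from starting point to saddle point. This reaction's barrier: 4.9 kcal/mol in electronic energy, 5.4 kcal/mol with zero-point energy; the correction is +0.5 kcal/mol. 118 reactions counted for the class: a median correction of +0.6 kcal/mol, four in five between +0.3 kcal/mol and +1.0 kcal/mol. For a further reaction of the class: its electronic barrier plus 0.6 kcal/mol, margin 0.4 kcal/mol: enough in at least four of five counted reactions. For this reaction the sum is 5.5 kcal/mol, the computed barrier 5.4 kcal/mol: a gap of 0.1 kcal/mol, inside the margin.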